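Bonds to account for in `Fc1ccccc1C[C:8]#[CH:6].C1CO[BH:1]O1>>Fc1ccccc1C[C:8](=[CH2:6])[B:1]1OCCO1`: C8-B1 and C6-H1 form, B1-H1 breaks. C8-C6 is drawn triple on the left and double on the right. H1 starts on B1 and ends on C6, the terminal carbon, while B1 ends on C8, the carbon that also carries the methylene link to the fluorinated benzene ring. The boron partner is a five-membered ring with two oxygens, and that ring is drawn intact on both sides.

As drawn, from left to right, this step is a hydroboration of an alkyne by a free monomeric borane, boron and hydrogen adding to one side over four centres.

Note to self, the things to pin down for this one saddle point. How high is it? How far does that number move with the kind of energy? And with the method on fixed geometries? What does solvent do? Where does the step end?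

Convention first: the setting, unless another is named: electronic energy, ωB97M-V/def2-TZVP//B3LYP-D3(BJ)/def2-SVP, the gas phase, with a barrier measured from the complex of the two partners. On that footing the step faces a barrier that comes to 40.8 kcal/mol above the complex of the two partners, in electronic energy at ωB97M-V/def2-TZVP//B3LYP-D3(BJ)/def2-SVP in the gas phase.

Same saddle point now, different bookkeeping, one kind of energy at a time. Zero-point energy comes next, and the step shows a barrier that comes to 40.2 kcal/mol above the complex of the two partners, in electronic energy with zero-point energy at ωB97M-V/def2-TZVP//B3LYP-D3(BJ)/def2-SVP in the gas phase. Enthalpy brings a barrier that comes to 39.2 kcal/mol above the complex of the two partners, in enthalpy at ωB97M-V/def2-TZVP//B3LYP-D3(BJ)/def2-SVP in the gas phase. The harmonic free energy has a barrier that comes to 42.8 kcal/mol above the complex of the two partners, in free energy (harmonic, 1 atm) at ωB97M-V/def2-TZVP//B3LYP-D3(BJ)/def2-SVP in the gas phase.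

Reminder on the low modes: in Grimme's treatment each vibration's entropy lies between that of a harmonic oscillator and that of a free rotor, the softer the vibration the closer to the rotor, while zero-point energy and enthalpy stay harmonic.

That treatment gives the step a barrier that comes to 41.7 kcal/mol above the complex of the two partners, in free energy (low modes after Grimme, 1 atm) at ωB97M-V/def2-TZVP//B3LYP-D3(BJ)/def2-SVP in the gas phase. Then the standard state changes. The harmonic treatment now carries a barrier that comes to 42.8 kcal/mol above the complex of the two partners, in free energy (harmonic, 1 M) at ωB97M-V/def2-TZVP//B3LYP-D3(BJ)/def2-SVP in the gas phase. The Grimme treatment carries a barrier that comes to 41.7 kcal/mol above the complex of the two partners, in free energy (low modes after Grimme, 1 M) at ωB97M-V/def2-TZVP//B3LYP-D3(BJ)/def2-SVP in the gas phase.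

Next, keep the geometries and swap the method. Level after level on the same structures (the saddle point and the minima on both sides, from B3LYP-D3(BJ)/def2-SVP), the barrier in electronic energy above the complex of the two partners in the gas phase reads 38.9 kcal/mol at B3LYP-D3(BJ)/def2-SVP, 41.6 kcal/mol at B3LYP-D3(BJ)/6-31G(d), 31.9 kcal/mol at PBE0-D3(BJ)/def2-SVP, 37.0 kcal/mol at ωB97X-D/def2-SVP and 40.8 kcal/mol at ωB97M-V/def2-TZVP.

Now each one against the geometry's own level. To start with the change of basis, going from B3LYP-D3(BJ)/def2-SVP to B3LYP-D3(BJ)/6-31G(d)//B3LYP-D3(BJ)/def2-SVP, in electronic energy in the gas phase, raises the barrier, counted from the complex of the two partners, by 2.7 kcal/mol. Next on the list, going from B3LYP-D3(BJ)/def2-SVP to PBE0-D3(BJ)/def2-SVP//B3LYP-D3(BJ)/def2-SVP, in electronic energy in the gas phase, lowers the barrier, counted from the complex of the two partners, by 7.0 kcal/mol. For the remaining functional, going from B3LYP-D3(BJ)/def2-SVP to ωB97X-D/def2-SVP//B3LYP-D3(BJ)/def2-SVP, in electronic energy in the gas phase, lowers the barrier, counted from the complex of the two partners, by 1.9 kcal/mol.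

Solvent comes in last, one model at a time. To begin, going from the gas phase to a conductor-like polarizable continuum model of acetonitrile at B3LYP-D3(BJ)/def2-SVP, in electronic energy, lowers the barrier, counted from the complex of the two partners, by 1.7 kcal/mol. Staying with that solvent, going from the gas phase to the SMD (solvation model based on density) continuum model of acetonitrile at B3LYP-D3(BJ)/def2-SVP, in electronic energy, lowers the barrier, counted from the complex of the two partners, by 1.5 kcal/mol. For the other solvent, going from the gas phase to a conductor-like polarizable continuum model of toluene at B3LYP-D3(BJ)/def2-SVP, in electronic energy, moves the barrier, counted from the complex of the two partners, by 1.0 kcal/mol: the two values count as about the same. With its second model, going from the gas phase to the SMD (solvation model based on density) continuum model of toluene at B3LYP-D3(BJ)/def2-SVP, in electronic energy, lowers the barrier, counted from the complex of the two partners, by 1.2 kcal/mol.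

Last question: where does the step lead? The path shows a -43.8 kcal/mol reaction energy between the minima at the two ends of the path, in electronic energy at B3LYP-D3(BJ)/def2-SVP in the gas phase. The step has a -42.3 kcal/mol reaction energy between the minima at the two ends of the path, in electronic energy at ωB97M-V/def2-TZVP//B3LYP-D3(BJ)/def2-SVP in the gas phase.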